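`C[B:8](C)[CH2:1][C:2](c1ccc(C(F)(F)F)cc1)=[O:6]>>C[B:8](C)[O:6][C:2](c1ccc(C(F)(F)F)cc1)=[CH2:1]`

`C[B:8](C)[CH2:1][C:2](C)=[O:6]>>C[B:8](C)[O:6][C:2](C)=[CH2:1]`

As drawn, from left to right, either reaction is a 1,3-shift of boron from carbon to oxygen in an alpha-boryl ketone.

The reacting core is common to the 4-(trifluoromethyl)phenyl member and the methyl member. Boron B8 bears two methyl groups and is bonded to the methylene carbon C1. C1 is joined to the carbonyl carbon C2, and C2 carries the carbonyl oxygen O6. Each reactant is therefore a ketone with a dimethylboryl group on its alpha carbon. In both reactions the B8-O6 bond forms and the B8-C1 bond breaks. The C1-C2 bond rises to a double bond, and the C2-O6 bond drops to a single bond.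

The one group that differs stands on C2. This atom is bonded directly to C1 and to O6, the two atoms that lose and gain boron, and it keeps the same three neighbours from reactant to product. In the 4-(trifluoromethyl)phenyl member, C2 is attached to one carbon of a benzene ring, and the trifluoromethyl group stands on the opposite ring carbon, further off from the reacting atoms. In the methyl member, C2 carries a methyl group. Each product is a boron enolate, with a terminal methylene at C1 and with O6 bridging C2 and B8.

The numbers compared are barriers at B3LYP-D3(BJ)/def2-SVP in the gas phase; the geometries come from B3LYP-D3(BJ)/def2-SVP for both kinds of energy, the harmonic frequencies from the same level; which barrier is the lower is said only for gaps over 1.0 kcal/mol; both members' barriers are counted from the reactant at its lowest located minimum; for the free energies every molecule counts as an ideal gas at 1 atm and 298.15 K.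

For the 4-(trifluoromethyl)phenyl member the barrier in electronic energy is 9.7 kcal/mol, for the methyl member it is 9.7 kcal/mol, alike to the tenth and so too close to call.

The 4-(trifluoromethyl)phenyl member comes to a barrier of 13.0 kcal/mol in free energy, the methyl member to one of 11.1 kcal/mol; the gap is 1.9 kcal/mol, and the lower barrier is the methyl member's.

Between electronic energy and free energy the two barriers move by +3.3 kcal/mol (the 4-(trifluoromethyl)phenyl member) and +1.4 kcal/mol (the methyl member); with its sign, as the methyl member's barrier less the 4-(trifluoromethyl)phenyl member's, the gap reads 0.0 kcal/mol and then -1.9 kcal/mol: a move of 1.9 kcal/mol.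

Across 30 counted pairs of 35 reactions in this class, a gap moves by 1.0 kcal/mol in the median where a barrier moves by 1.4 kcal/mol (sizes alone), and by 2.0 kcal/mol or less in eight pairs of ten; the order that is called in electronic energy, in 23 pairs, stands in free energy in 19, is turned round in none and is too close to call in 4; the class's count takes in this pair too.

If a further pair of this class is in question, the estimate of the gap in free energy is the gap in electronic energy, to within 2.0 kcal/mol in eight cases of ten; against a gap's 1.0 kcal/mol, a barrier's own median move is 1.4 kcal/mol: more, but not twice as much; the 2.0 kcal/mol comes from the spread of the gaps' moves and says nothing of the error of the harmonic treatment.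

The gap of this pair moves by 1.9 kcal/mol, which lies within the 2.0 kcal/mol that covers eight cases of ten; in electronic energy the two are too close to call; in free energy the methyl member has the lower barrier.

How often such an estimate holds was counted on some computed cases of the class; for further cases it may hold less often.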